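The bonds to make in `[CH:2]#[N+:9][S-:7].Cc1cccc(/[CH:4]=[N:5]/C)c1>>Cc1cccc([C@@H:4]2[S:7][N:9]=[CH:2][N:5]2C)c1` are C2-N5 and S7-C4, and the bonds to give up one order each are C2-N9, from triple to double, and N5-C4, from double to single. The step drawn here, read from left to right, is a 1,3-dipolar cycloaddition of a nitrile sulfide to an imine. On the left, the nitrile sulfide is a chain of three heavy atoms. C2 is its carbon end and carries one hydrogen, N9 is the middle atom with the formal positive charge, and S7 is the far end with the formal negative charge. The imine partner has a carbon-nitrogen double bond between C4 and N5. C4 carries one hydrogen and a benzene ring, and that ring has a methyl group meta to the point of attachment. N5 carries a methyl group. On the right stands one neutral molecule with a five-membered ring made of C4, S7, N9, C2 and N5. No bond is gone on the product side, and the formal charges of the nitrile sulfide have disappeared. C4 is now a stereocentre, drawn as one enantiomer, with its hydrogen and its aryl group beside S7 and N5. N5 is now an amine-type nitrogen in the ring, bonded to C2, C4 and its methyl group.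
Reaction energies are differences between the separate, relaxed molecules of the two sides; all energies are electronic energies in the gas phase; the geometries come from B3LYP-D3(BJ)/def2-SVP and stay the same at both levels. For this step the calculation gives a reaction energy of -43.7 kcal/mol at M06-2X/def2-TZVP and of -48.2 kcal/mol at ωB97M-V/def2-TZVP; that is a shift of -4.5 kcal/mol. For this class (69 counted steps), the median shift is -4.5 kcal/mol, with eight of ten between -5.3 kcal/mol and -3.7 kcal/mol; this step is among those counted and lies inside that span. On a further step of the class, its reaction energy at M06-2X/def2-TZVP less 4.5 kcal/mol stands for the one at ωB97M-V/def2-TZVP, with a margin of 0.8 kcal/mol (how far that span reaches from its median); the margin is on the shift between the two levels alone, not on how accurate either level is. Worked on this step, -43.7 kcal/mol less 4.5 kcal/mol makes -48.2 kcal/mol: the value at ωB97M-V/def2-TZVP, to the tenth.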